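Two bonds have to break in `CN(C)C(=O)c1ccc([C:1]2=[CH:4][C:6](=[O:3])[C:9](=[O:2])[O:5]2)cc1>>CN(C)C(=O)c1ccc([C:1]([CH:4]=[C:6]=[O:3])=[O:5])cc1.[C-:9]#[O+:2]`: O5-C9 and C9-C6. As drawn, from left to right, this step is a loss of carbon monoxide from a furan-2,3-dione to an alpha-oxoketene.

The reactant is built from two rings joined by one bond. One is a benzene ring, and it carries a dimethylamide group para to that joining bond. The other ring is five-membered, with one oxygen and four carbons. Going round it from the oxygen, the atoms are O5, C1, C4, C6 and C9, and then O5 again. C1 bears the benzene ring and is double-bonded to C4. C4 bears one hydrogen. C6 is a ketone carbon, with O3 as its oxygen. C9 bears O2 as a carbonyl oxygen and is bonded to O5, so C9 and O5 belong to a cyclic ester, and its carbonyl stands right beside the ketone at C6.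

C9 sits between C6 and O5, and its two ring bonds are the two that break. No bond forms between atoms that were apart in the reactant. C9 leaves with O2 as carbon monoxide, the second product, and C9-O2 rises to a triple bond. In the other product the ring is gone: O5-C1 rises to a double bond, C4-C1 drops to a single bond, and C6-C4 rises to a double bond. C1 is now a ketone carbon between the benzene ring and C4, while C4 still bears its hydrogen and C6 is the ketene carbon bearing O3.

Electronic energies in the gas phase, barriers from the reactant at its lowest located minimum; both levels on geometries from B3LYP-D3(BJ)/def2-SVP. At M06-2X/def2-TZVP this step's barrier is 29.3 kcal/mol, at ωB97M-V/def2-TZVP 28.0 kcal/mol: a move by -1.3 kcal/mol. Of its class 219 steps are computed alike: for them that move has a median of -1.0 kcal/mol, and eight of ten lie between -1.5 kcal/mol and -0.4 kcal/mol: this step lies inside that span. What to allow for on a next step of this class computed alike: 0.6 kcal/mol around the barrier at M06-2X/def2-TZVP with the class's median added, as in eight of ten or more of these steps. Held against this step: the sum, 28.3 kcal/mol, lies 0.3 kcal/mol from the barrier at ωB97M-V/def2-TZVP, 28.0 kcal/mol: inside the allowance.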